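`[Au+:4]<-1(<-[C:5](#[C:1]1C)c1c(ccc(c1)S(=O)(NCc1ccc(Cl)cc1)=O)[NH2:2])<-[P:3](C(C)(C)C)(C(C)(C)C)C`

A: The organic partner is an aniline with a propynyl group on the ring carbon beside the amino group, and it sits on gold Au4 through the triple bond C5-C1. C5 carries the aryl ring and C1 carries a methyl group. Para to the amino nitrogen N2, the ring holds a sulfonamide, whose nitrogen bears a hydrogen and a chlorobenzyl group. Here is the step: `[Au+:4]<-1(<-[C:5](#[C:1]1C)c1c(ccc(c1)S(=O)(NCc1ccc(Cl)cc1)=O)[NH2:2])<-[P:3](C(C)(C)C)(C(C)(C)C)C>>[Au:4]([C:5]1=[C:1]([NH2+:2]c2ccc(S(=O)(NCc3ccc(Cl)cc3)=O)cc21)C)<-[P:3](C)(C(C)(C)C)C(C)(C)C`.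

B: A neural network potential named OrbMol v2 gave both energies and geometries.

A: Arrows mark atoms through which ligands lend electrons to the metal, and neighbouring carbons with arrows are held side-on as one unit.

B: What else sits on the metal?

A: The ligands on Au4 at the start include di-tert-butylmethylphosphine. The whole is a cation with one charge, computed without a counterion.

B: And which atoms take part?

A: As the drawing has it, C1-N2 forms, and Au4-C1 breaks.

B: The step is the closure of a five-membered ring by a neighbouring heteroatom on a gold-bound alkyne.

A: The finish is an indole frame, with gold on C5, the methyl group on C1 and two hydrogens on N2.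

B: How far does N2 stand from C1 at the top, and how far has gold let go of C1?

A: C1-N2 is 2.30 Å at the top and 1.52 Å at the finish. Au4-C1 passes from 2.31 Å at the outset to 2.83 Å at the top and to 3.09 Å at the finish.

B: Does gold keep its grip on C5 meanwhile, and how does it sit on that carbon?

A: Au4-C5 moves from 2.27 Å through 2.11 Å at the top to 2.07 Å. The angle Au4-C5-C1 reads 112° at the top, against 76° at the outset and 129° at the finish.

B: What happens to the triple bond between C5 and C1?

A: C5-C1 moves from 1.23 Å at the outset to 1.26 Å at the top and to 1.33 Å at the finish.

B: And the phosphine, does P3 feel any of this?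

A: At the outset Au4-P3 is 2.32 Å, at the top 2.31 Å, at the finish 2.32 Å. The angle P3-Au4-C5 is 171° at the top and 176° at the finish.

B: What does the step cost?

A: OrbMol v2 imitates ωB97M-V/def2-TZVPD; a small network taught at this level on like steps corrected its electronic energies.

B: The electronic energies hold no zero-point energy.

A: Energies are gas-phase electronic energy, measured from the first minimum, if nothing else is said.

B: The step has an 18.0 kcal/mol barrier in electronic energy.

A: One starting conformer underlies the barrier.

B: The same climb carries a barrier of 18.9 kcal/mol in free energy (298 K, one atmosphere, Grimme's treatment of low modes).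

A: The thermal terms were taken from the uncorrected potential.

B: And how does the indole stand against the alkyne complex?

A: The end minus the start comes to -0.7 kcal/mol in electronic energy, and the two count as level. In free energy at 298 K the end lies at 3.6 kcal/mol against the start.

B: The remaining steps of the cycle were not computed.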